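`FC(F)(F)[C:3]1=[C:1](Cc2ccccc2)[C:7](=[O:8])[C:9](=[O:6])[O:4]1`

How high is the barrier of the step below, and how does the quoted number change with the kind of energy and the level of theory?

The drawn reactant has a five-membered ring. In it, C3 carries a trifluoromethyl group and is bonded to the ring oxygen O4, while C1 carries a benzyl group and is double-bonded to C3. C7 and C9 are neighbouring carbonyl carbons, with O8 on C7 and O6 on C9, and C9 is also bonded to O4. The reaction as drawn is `FC(F)(F)[C:3]1=[C:1](Cc2ccccc2)[C:7](=[O:8])[C:9](=[O:6])[O:4]1>>[O+:6]#[C-:9].FC(F)(F)[C:3](=[O:4])[C:1](Cc1ccccc1)=[C:7]=[O:8]`. As drawn, from left to right, this step is a loss of carbon monoxide from a furan-2,3-dione to an alpha-oxoketene.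

O4-C9 breaks and C9-C7 breaks, and C9 leaves with O6 as carbon monoxide, with C9-O6 rising to a triple bond. In the remaining fragment, O4-C3 rises to a double bond, C7-C1 rises to a double bond and C1-C3 drops to a single bond.

The forecaster reasoned that the barrier would be chiefly the cost of stretching the two breaking bonds before the new multiple bonds develop. The forecaster judged that the effects of the trifluoromethyl group would roughly cancel. The forecaster assumed that the benzyl group would be a spectator. The forecaster reasoned that carbon monoxide would be a very stable fragment and that the ketene and the lost ring bonds would cost energy. The reaction energy should therefore end uphill.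

What follows is electronic energy at ωB97M-V/def2-TZVP on geometries from B3LYP-D3(BJ)/def2-SVP in the gas phase wherever nothing else is named, with each barrier counted from the reactant at its lowest located minimum. The calculation gives a 29.8 kcal/mol barrier in electronic energy above the reactant at its lowest located minimum at ωB97M-V/def2-TZVP//B3LYP-D3(BJ)/def2-SVP in the gas phase. The blind forecast of 31.0 kcal/mol for the barrier in electronic energy above the reactant at its lowest located minimum at ωB97M-V/def2-TZVP//B3LYP-D3(BJ)/def2-SVP in the gas phase was 1.2 kcal/mol too high, which counts as a hit.

Zero-point energy is the vibrational energy that a molecule keeps even at absolute zero. Next on the ladder stands a 26.9 kcal/mol barrier in electronic energy with zero-point energy above the reactant at its lowest located minimum at ωB97M-V/def2-TZVP//B3LYP-D3(BJ)/def2-SVP in the gas phase. Then comes a 27.6 kcal/mol barrier in enthalpy above the reactant at its lowest located minimum at ωB97M-V/def2-TZVP//B3LYP-D3(BJ)/def2-SVP in the gas phase. The step goes on to show a 25.3 kcal/mol barrier in free energy (harmonic, 1 atm) above the reactant at its lowest located minimum at ωB97M-V/def2-TZVP//B3LYP-D3(BJ)/def2-SVP in the gas phase. The treatment of the low modes brings a 26.0 kcal/mol barrier in free energy (low modes after Grimme, 1 atm) above the reactant at its lowest located minimum at ωB97M-V/def2-TZVP//B3LYP-D3(BJ)/def2-SVP in the gas phase. The standard state comes last, with a 25.3 kcal/mol barrier in free energy (harmonic, 1 M) above the reactant at its lowest located minimum at ωB97M-V/def2-TZVP//B3LYP-D3(BJ)/def2-SVP in the gas phase. Its partner with the other low-mode treatment is a 26.0 kcal/mol barrier in free energy (low modes after Grimme, 1 M) above the reactant at its lowest located minimum at ωB97M-V/def2-TZVP//B3LYP-D3(BJ)/def2-SVP in the gas phase.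

The level of theory is the remaining question. Keeping the structures of the saddle point and of the minima on both sides as B3LYP-D3(BJ)/def2-SVP gave them, the barrier in electronic energy above the reactant at its lowest located minimum in the gas phase is 30.1 kcal/mol at B3LYP-D3(BJ)/def2-SVP, 32.2 kcal/mol at M06-2X/6-31G(d), 35.3 kcal/mol at ωB97X-D/def2-SVP, 31.8 kcal/mol at ωB97X-D/def2-TZVP and 29.8 kcal/mol at ωB97M-V/def2-TZVP. Each shift can also be taken on its own. Going from B3LYP-D3(BJ)/def2-SVP to M06-2X/6-31G(d)//B3LYP-D3(BJ)/def2-SVP, in electronic energy in the gas phase, raises the barrier, counted from the reactant at its lowest located minimum, by 2.1 kcal/mol. Likewise, going from B3LYP-D3(BJ)/def2-SVP to ωB97X-D/def2-SVP//B3LYP-D3(BJ)/def2-SVP, in electronic energy in the gas phase, raises the barrier, counted from the reactant at its lowest located minimum, by 5.2 kcal/mol. In the same way, going from B3LYP-D3(BJ)/def2-SVP to ωB97X-D/def2-TZVP//B3LYP-D3(BJ)/def2-SVP, in electronic energy in the gas phase, raises the barrier, counted from the reactant at its lowest located minimum, by 1.7 kcal/mol.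

What remains is where the step leads. The path ends with a reaction energy in electronic energy between the minima at the two ends of the path at ωB97M-V/def2-TZVP//B3LYP-D3(BJ)/def2-SVP in the gas phase that comes to 11.8 kcal/mol. The geometry's own level has a reaction energy in electronic energy between the minima at the two ends of the path at B3LYP-D3(BJ)/def2-SVP in the gas phase that comes to 18.3 kcal/mol. The products show a reaction energy in electronic energy between the separate, relaxed molecules of the two sides at ωB97M-V/def2-TZVP//B3LYP-D3(BJ)/def2-SVP in the gas phase that comes to 12.0 kcal/mol. The blind forecast of 4.0 kcal/mol for the reaction energy in electronic energy between the separate, relaxed molecules of the two sides at ωB97M-V/def2-TZVP//B3LYP-D3(BJ)/def2-SVP in the gas phase was 8.0 kcal/mol too low.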